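Which bonds have to be made and broken, and between which labelled atoms, in `CC(C)CC(C)(C)[c:3]1[n:8][s:4][c:6](=O)[o:5]1>>CC(C)CC(C)(C)[C:3]#[N+:8][S-:4].O=[C:6]=[O:5]`?

The step drawn here, read from left to right, is a loss of carbon dioxide from a 1,3,4-oxathiazol-2-one to a nitrile sulfide.

Let us take it bond by bond. C3-O5 breaks and S4-C6 breaks, and these two bonds share no atom. No pair of atoms that stood apart on the left becomes bonded on the right: what is new on the product side lies in bonds already present. On the left stands one molecule, a five-membered ring running C3, N8, S4, C6, O5 and back to C3. C6 carries a carbonyl oxygen, and C3 carries a branched alkyl group. The atom of that group on C3 is a carbon with two methyl groups and a methylene, and the methylene leads on to a carbon with two methyl groups and one hydrogen. On the right stand two molecules. One is the nitrile sulfide, an open chain with the alkyl group on C3 and S4 as the terminal atom on N8. N8 bears a formal positive charge and S4 a formal negative charge, and C3-N8 is drawn as a triple bond. The other is carbon dioxide, in which C6 holds O5 and the old carbonyl oxygen. C6-O5 rises to a double bond.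

A reaction energy is the difference between the separate, relaxed molecules of the two sides; the geometries come from B3LYP-D3(BJ)/def2-SVP and stay the same at both levels; the energies are electronic, in the gas phase.

From B3LYP/def2-SVP to B3LYP-D3(BJ)/def2-SVP this step's reaction energy goes from 10.8 kcal/mol to 16.5 kcal/mol; that is a shift of +5.7 kcal/mol.

Within the class, over 261 counted steps, the same change of level shifts the reaction energy by +4.8 kcal/mol in the median, by +4.5 kcal/mol to +5.3 kcal/mol in eight of ten; this step, one of those counted, lies over that span.

With a further step of this class in hand, the reaction energy at B3LYP-D3(BJ)/def2-SVP is estimated as the one at B3LYP/def2-SVP plus 4.8 kcal/mol, allowing 0.5 kcal/mol (how far the span above reaches from its median); the margin is on the shift between the two levels alone, not on how accurate either level is.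

On this step: 10.8 kcal/mol plus 4.8 kcal/mol gives 15.6 kcal/mol, where B3LYP-D3(BJ)/def2-SVP gives 16.5 kcal/mol, a gap of 0.9 kcal/mol, outside the margin.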